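Take the drawing first: `CCOC(=O)[C@@](O)(C[C:2](C(=O)OCC)=[CH2:5])C(C)C.F[C:6](F)F>>CCOC(=O)[C@@](O)(C[C:2](C(=O)OCC)[CH2:5][C:6](F)(F)F)C(C)C`. C5 is a plain methylene carbon with two hydrogens and nothing else on it, joined by a double bond to C2. C2 carries no hydrogen. It holds an ethyl ester group and a methylene link, and that link runs to a carbon bearing a hydroxyl group, a second ethyl ester group and an isopropyl group. On the other partner, C6 of the trifluoromethyl radical has three fluorines and the unpaired electron.

The drawing shows an addition of a carbon radical to the unsubstituted end of an alkene that bears a carbonyl group.

One bond forms, C5-C6, and C5-C2 becomes single. In the product the unpaired electron sits on C2, beside its ester group, and the rest of the substrate is drawn unchanged.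

That leaves some plain questions. How close are C5 and C6 at the saddle? How much has the double bond stretched there? How high is the barrier, and where does the step finish?

The new bond comes out with C5-C6 at 2.50 Å in the transition structure and C5-C6 at 1.52 Å at the product end. Across the old double bond, the structures show C5-C2 measuring 1.33 Å at the reactant end, C5-C2 at 1.34 Å at the transition state and C5-C2 at 1.49 Å at the product end.

Now the energies: barriers count from the complex of both partners, as gas-phase electronic energy. Behind both geometries and energies stands a neural network potential named OrbMol v2. The addition of C6 to C5 has a barrier that comes to 1.3 kcal/mol. The step closes with a -43.2 kcal/mol reaction energy between the minima at either end. The barrier starts from a single conformer and arrangement of the partners, and a lower one may exist. The potential mimics ωB97M-V/def2-TZVPD.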